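`COC(=O)[C:5]1=[C:3](C(F)(F)F)[C@H:2]2[O:4][C:10](=O)[C@:6]1(Cl)[CH:8]=[CH:11]2`

Note to self: the bonds to account for are C6-C10 and C2-O4, both of which break across `COC(=O)[C:5]1=[C:3](C(F)(F)F)[C@H:2]2[O:4][C:10](=O)[C@:6]1(Cl)[CH:8]=[CH:11]2>>O=[C:10]=[O:4].COC(=O)[c:5]1[c:6](Cl)[cH:8][cH:11][cH:2][c:3]1C(F)(F)F`.

As drawn, from left to right, this step is a retro-Diels-Alder loss of carbon dioxide from the bicyclic adduct of a 2-pyrone and an alkyne.

Left side first. It is one bicyclic molecule with two bridgeheads, C2 and C6, joined by three two-atom bridges: C3 and C5 share a carbon-carbon double bond, C8 and C11 share a second one, and O4 and C10 form a lactone link. Any two bridges and the bridgeheads make a six-membered ring. C2 carries one hydrogen and is bonded to O4, C3 and C11. C6 carries chlorine and is bonded to C10, C5 and C8. C10 is the lactone carbonyl carbon, with its doubly bonded oxygen and single bonds to O4 and C6. C5 bears the methyl ester group and C3 the trifluoromethyl group.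

The right side is two separate molecules. One is carbon dioxide, made of C10, O4 and the carbonyl oxygen. O4-C10 rises to a double bond. The other is a trisubstituted benzene ring built from C5, C6, C8, C11, C2 and C3, with hydrogens on C8, C11 and C2. The ester carbon C5 stands between the chlorine-bearing C6 and the trifluoromethyl-bearing C3. The drawing joins no two atoms that were apart on the left.

Reaction energies are differences between the separate, relaxed molecules of the two sides; the comparison is of electronic energies in the gas phase; both levels are run on one set of geometries, from B3LYP-D3(BJ)/def2-SVP.

From B3LYP-D3(BJ)/def2-SVP to ωB97M-V/def2-TZVP this step's reaction energy goes from -51.5 kcal/mol to -47.4 kcal/mol; that is a shift of +4.1 kcal/mol.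

Among the 367 steps counted for this class, the shift has a median of +3.6 kcal/mol, eight of ten from +3.0 kcal/mol to +4.4 kcal/mol; this step is among those counted and lies inside that span.

With a further step of this class in hand, the class's rule gives that step's reaction energy at ωB97M-V/def2-TZVP as the one at B3LYP-D3(BJ)/def2-SVP plus 3.6 kcal/mol, usually to within 0.8 kcal/mol, as far as that span reaches from the median; the margin is on the shift between the two levels alone, not on how accurate either level is.

Applied to this step, the rule turns -51.5 kcal/mol into -47.9 kcal/mol (plus 3.6 kcal/mol), where ωB97M-V/def2-TZVP gives -47.4 kcal/mol, a gap of 0.5 kcal/mol, inside the margin.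

How often such an estimate holds was counted on some computed cases of the class; for further cases it may hold less often.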